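The reactant `[H]/N=[CH:1]/[C:6](=C)/[N:2]=[N:7]/N` is an open chain: an imine carbon bears a carbon that carries a terminal methylene group and a nitrogen, and that nitrogen is double-bonded to a second nitrogen ending in an amino group. In the product `[H]/N=[CH:1]/[N:7](N)[N:2]=[C:6]=C` the imine carbon sits on the amino-bearing nitrogen. C1-N7 forms and C6-C1 breaks, and the reacting atoms close a ring of four atoms at the transition state.

The IAO charges on the labelled atoms, at B3LYP-D3(BJ)/def2-SVP, in e, each at the reactant end of the path, at the transition state and at the product end: C1 0.03, 0.06, 0.10; C6 0.10, 0.01, 0.13; N2 -0.24, -0.17, -0.12; N7 0.00, 0.18, 0.04.

N7 is the nitrogen of the drawn nitrogen-nitrogen double bond that carries the amino group, and in the product it is bonded to three atoms; of the three places it is at the transition state that N7 is most positive: by 0.18 e against the reactant end of the path, by 0.14 e against the product end.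

The Wiberg bond orders (IAO basis, at B3LYP-D3(BJ)/def2-SVP) of the bonds that change, again at the reactant end of the path, the transition state and the product end: C1-N7 0.01, 0.81, 1.12; C6-C1 1.04, 0.54, 0.01; C6-N2 1.08, 1.30, 1.95; N2-N7 1.69, 1.44, 1.06.

C1 is the imine carbon, which exchanges its carbon neighbour C6 for the nitrogen N7, and in the computed bond orders at the transition state C1-N7, which forms, has gone through 72% of its change in bond order, the most among the bonds that form or break, and C6-C1, which breaks, through 48%, the least. The transition state has a single imaginary frequency of 478i cm-1; of the stretching of the two forming and breaking bonds in that mode C6-C1 makes up the largest share, 82%. Two of the changing bonds end at N7, the new bond to the imine carbon and the bond to its nitrogen neighbour N2. The Wiberg orders of an atom's own changing bonds, summed at the reactant end of the path, then at the transition state, then at the product end: N7 (C1-N7 and N2-N7): 1.70, 2.25, 2.18, with a value at the transition state that is neither its lowest nor its highest by as much as 0.10. Where a labelled nitrogen or oxygen atom with two or more changing bonds is more positive at the transition state than at either end of the path, the sum of these bonds' orders is highest at the transition state, by 0.10 or more against both ends, in 97 of every 100 such atoms in the steps computed for this set as this one was, neither highest nor lowest by that much in 2, and lowest in 1; N7 belongs to the 2 in which it is neither. For the migration of the imine carbon from C6 to N7 the calculation gives a 70.1 kcal/mol barrier in electronic energy above the minimum at the reactant end of the path at ωB97M-V/def2-TZVP//B3LYP-D3(BJ)/def2-SVP in the gas phase.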